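Exam question: how far along its path does the saddle point of this step lie, how does that go with the reaction energy, and does this step go with its class?

Start at the reactant end of the path, before any bond has started to change, where two separate molecules stand intact. The step as drawn is `C[CH:2]=[N+:3]=[N-:6].CCN(C)[C:8]#[N:4]>>CCN(C)[C:8]1=[N:4][N:6]=[N:3][C@H:2]1C`. The step drawn here, read from left to right, is a 1,3-dipolar cycloaddition of a diazo compound to a nitrile.

One partner, `C[CH:2]=[N+:3]=[N-:6]`, is the diazo compound. Its chain of three reacting atoms runs C2, N3, N6. C2 is a carbon bonded to one hydrogen and one methyl group, and a double bond joins it to N3. N3 carries the formal positive charge, and another double bond joins it to N6, the terminal nitrogen, which carries the formal negative charge. The other partner, `CCN(C)[C:8]#[N:4]`, is the nitrile. A triple bond joins C8 to N4, and N4 is terminal and bears nothing further. The one further substituent on C8 is a nitrogen, and that nitrogen carries an ethyl group and a methyl group.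

The product `CCN(C)[C:8]1=[N:4][N:6]=[N:3][C@H:2]1C` links C2, N3, N6, N4 and C8 in a ring. Two bonds form: C2-C8 joins the carbon of the diazo compound to the nitrile carbon, and N6-N4 joins the terminal nitrogen of the diazo compound to the nitrile nitrogen. As drawn, no bond breaks. C2-N3 drops to a single bond. C8-N4 goes from a triple bond to a double bond. N3-N6 is drawn as a double bond on both sides of the reaction. The formal charges on N3 and N6 are absent from the product as drawn.

C2 keeps its hydrogen and its methyl group and is drawn in the product as a stereocentre. C8 keeps the nitrogen with its ethyl and methyl groups, and that nitrogen stands outside the ring. N3, N4 and N6 carry no substituents in the product.

At the saddle point the reacting atoms form a ring of five atoms. How far have C2-C8 and N6-N4 come at that point, and how high does it lie?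

At B3LYP-D3(BJ)/def2-SVP in the gas phase: electronic energies, counted from the complex of the two partners; a bond's progress is the share made of its change in Wiberg bond order between the path's two ends. 22.8 kcal/mol up to the saddle point, -19.1 kcal/mol from end to end of the path. At the saddle point C2-C8 measures 2.08 Å (bond order 0.38) and N6-N4 measures 2.34 Å (bond order 0.25). On the mean the two forming bonds have come 31% of their way at the saddle point; the 53 steps of its class computed alike show a median of 33%, eight of ten between 28% and 37%: this step lies inside that span. Up to a reaction energy of -10.0 kcal/mol, their median, these steps make up the more downhill half, with saddle points at a median of 31%; the other half at 36%: in this class the bonds have come less far at the saddle points of the more downhill steps; this step is of the more downhill half. Three classes computed alike, in the order of their median reaction energies, each with that median and with the median of how far the bonds have come at its saddle points: a 1,3-dipolar cycloaddition of an azimine to an alkyne, 359 steps: -50.3 kcal/mol, 30%; a ring closure of an N-acyl nitrile imine to a 1,3,4-oxadiazole, 97 steps: -31.8 kcal/mol, 16%; this step's class, 53 steps: -10.0 kcal/mol, 33%. Over the steps of this step's class the bond in C2-C8's place is the further along at the saddle point in 55 of every 100, the one in N6-N4's place in 0; in 45 the two are level or no call can be made; for this step no call can be made. On a next step of this step's class allow for 5 points to either side of the class's median: eight of ten or more of its steps lie within that; less far the more downhill that next step is. At the more reliable ωB97M-V/def2-TZVP the median reaction energy for the ring closure of an N-acyl nitrile imine to a 1,3,4-oxadiazole would be about -41 kcal/mol in place of -31.8 kcal/mol.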